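Question: which bonds change in `Cl[C:7]1=[C:2](C2CCCC2)[C@H:9]2CC[C@@H:4]1[C:5]2=[O:3]>>[O+:3]#[C-:5].Cl[C:7]1=[CH:4]CC[CH:9]=[C:2]1C1CCCC1`, and what does the calculation give for the barrier of this step? As drawn, from left to right, this step is a cheletropic loss of carbon monoxide from a cyclic ketone to a diene. C4-C5 and C9-C5 break, which frees C5 and O3 as carbon monoxide. The reactant is a bicyclic ketone: a six-membered carbon ring of C7, C2, C9, two methylene carbons and C4, in which C4 and C9 are also joined through the carbonyl carbon C5. C4 and C9 each carry one hydrogen. C4 is bonded to C7, which carries the chlorine, and C9 is bonded to C2, which carries a cyclopentyl group. C7 and C2 share the carbon-carbon double bond of the reactant. In the diene product, C7-C2 drops to a single bond, C4-C7 rises to a double bond and C2-C9 rises to a double bond. C4 and C9, the atoms once bonded to C5, are the outer ends of the diene, and C7 and C2 are its inner carbons. C5-O3, a double bond in the ketone, is drawn as a triple bond in carbon monoxide, with a formal positive charge on O3 and a formal negative charge on C5. The level is B3LYP-D3(BJ)/def2-SVP throughout, and the kind of energy is electronic; the structures are the gas-phase ones throughout, and a solvent model is laid on them in single-point calculations; the zero of every barrier is the reactant at its lowest located minimum. This step's barrier stands at 35.4 kcal/mol in the gas phase and at 36.4 kcal/mol in a conductor-like polarizable continuum model of toluene, a shift of +1.0 kcal/mol with the change of medium. With 453 steps of this class counted, eight of ten shifts lie from +0.6 kcal/mol to +1.4 kcal/mol, around a median of +1.1 kcal/mol; this step, itself counted, lies within that span. As for a further step of this class, the barrier in the conductor-like model of toluene is estimated as the one in the gas phase plus 1.1 kcal/mol; the margin on that is 0.5 kcal/mol, the farthest that the span runs from its median; the margin speaks of the shift alone and leaves open whether the continuum model is right. On the present step 35.4 kcal/mol plus 1.1 kcal/mol comes out at 36.5 kcal/mol; computed in the conductor-like model of toluene, the barrier is 36.4 kcal/mol, so that 0.1 kcal/mol lies between the two, inside the margin; had nothing been added, 1.0 kcal/mol would lie between the two.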